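`C[Se@:1](=[O:7])[CH2:4][CH2:2]C1CCC1`

Which groups sit at the reacting atoms of this step, and which bonds differ between its two sides?

Look at selenium in the drawing: Se1 carries a methyl group, the doubly bonded oxygen O7 and the methylene carbon C4, and next to C4 stands C2, a methylene carbon bearing a cyclobutyl group and the hydrogen H2: `C[Se@:1](=[O:7])[CH2:4][CH2:2]C1CCC1>>C[Se:1][OH:7].C1CC([CH:2]=[CH2:4])C1`. The step drawn here, read from left to right, is a selenoxide syn elimination.

The reactant side is the single molecule `C[Se@:1](=[O:7])[CH2:4][CH2:2]C1CCC1`. The product side has two molecules. One is `C[Se:1][OH:7]`, a selenium atom bearing a methyl group and a hydroxyl group, whose oxygen is O7 and whose hydroxyl hydrogen is H2. The other is `[CH2:4]=[CH:2]C1CCC1`, a cyclobutane ring carrying a vinyl group. C2 is the vinyl carbon on the ring, and C4 is the terminal methylene carbon. New on the product side is H2-O7. Gone are H2-C2 and C4-Se1. C2-C4 rises to a double bond, and Se1-O7 drops to a single bond.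

The two levels differ in how the energy is computed, not in the structures: the geometries are those of B3LYP-D3(BJ)/def2-SVP; electronic energies in the gas phase are used throughout; a reaction energy is the difference between the separate, relaxed molecules of the two sides. The reaction energy of this step is -4.1 kcal/mol at B3LYP/def2-SVP, 3.3 kcal/mol at B3LYP-D3(BJ)/def2-SVP, a shift of +7.4 kcal/mol; the reaction energy's sign turns between the two levels. Among the 99 steps counted for this class, shifts run from +6.4 kcal/mol to +11.7 kcal/mol in eight cases of ten, with a median of +8.2 kcal/mol; among those counted, this step lies inside that span. On a further step of the class, the reaction energy at B3LYP-D3(BJ)/def2-SVP is estimated as the one at B3LYP/def2-SVP plus 8.2 kcal/mol, usually to within 3.5 kcal/mol, as far as that span reaches from the median; the margin is on the shift between the two levels alone, not on how accurate either level is. On this step: -4.1 kcal/mol plus 8.2 kcal/mol gives 4.1 kcal/mol, against 3.3 kcal/mol at B3LYP-D3(BJ)/def2-SVP; the difference, 0.8 kcal/mol, is inside the margin.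

How often such an estimate holds was counted on some computed cases of the class; for further cases it may hold less often.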